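The ring of `O=C(C(F)(F)F)[c:3]1nc[cH:9][n:1][n:7]1` has six atoms, three of them nitrogen. C3 carries a carbonyl group, and the carbonyl carbon bears a trifluoromethyl group. N7 is bonded to C3 and to N1, and N1 is bonded to C9, which carries a hydrogen. C3 and C9 stand at opposite corners of the ring, with N7 and N1 on one side and the remaining nitrogen and a carbon on the other. The other molecule, `c1ccc(C[C:2]#[CH:5])nc1`, is a terminal alkyne: C5 carries a hydrogen, and C2 carries a methylene group that leads to a pyridine ring.

The whole change reads `O=C(C(F)(F)F)[c:3]1nc[cH:9][n:1][n:7]1.c1ccc(C[C:2]#[CH:5])nc1>>O=C(C(F)(F)F)[c:3]1nc[cH:9][c:2](Cc2ccccn2)[cH:5]1.[N:1]#[N:7]`. As drawn, from left to right, this step is a Diels-Alder reaction of a triazine or pyridazine with an alkyne in which dinitrogen leaves in the same kinetic step. From the saddle point the path followed at this level leads down to the aromatic ring and dinitrogen and passes the bicyclic adduct's geometry without stopping at a minimum.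

Reading the two sides against each other, two bonds form, C3-C5 and C9-C2, and two break, C3-N7 and N1-C9. N7 and N1 leave as dinitrogen, and the new ring holds C3, C9, C2 and C5 along with the nitrogen and the carbon that stay.

For all that comes next, the level is B3LYP-D3(BJ)/def2-SVP in the gas phase, the energies are given in electronic energy and a barrier is counted from the complex of the two partners, unless something else is named. Throughout, the bond orders are of Wiberg's kind, in the IAO basis and the charges are IAO charges. Look at the pairs C3 and C5, C9 and C2, the atoms that must become bonded, and at the two bonds that must break: at 1% of the stretch of the path in which the bonds change, the electronic energy at B3LYP-D3(BJ)/def2-SVP in the gas phase is 18.5 kcal/mol above the complex of the two partners, with C3-C5 at 2.48 Å (bond order 0.09), C9-C2 at 2.55 Å (0.08), C3-N7 at 1.35 Å (1.35), N1-C9 at 1.34 Å (1.42).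

Where does the transition state lie? 19% of the stretch of the path in which the bonds change lies before the transition state. Judged by how far the bond changes have come at the transition state, 20% on average (under 40% early, over 60% late), the transition state is early; the per cent of the stretch says where it lies on the way, which is another measure.

How high does it stand? The calculation finds a barrier of 27.4 kcal/mol at B3LYP-D3(BJ)/def2-SVP in the gas phase, in electronic energy, above the complex of the two partners. Beside it stands a barrier of 28.8 kcal/mol at ωB97M-V/def2-TZVP//B3LYP-D3(BJ)/def2-SVP in the gas phase, in electronic energy, above the complex of the two partners.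

How do C3-C5 and C9-C2 compare at that saddle point? At the transition state, C3-C5 and C9-C2 are about equally far along.

And along the whole path, do these two change together or one after the other? Along the path C3-C5 and C9-C2 change together. C3-C5 reaches half of its change at 33% of the stretch of the path in which the bonds change, and C9-C2 reaches half of its change at 34% of that stretch.

What of the bonds that break: do C3-N7 and N1-C9 go along with C3-C5, or do they come after it? Along the path C3-N7 lags behind C3-C5, and along the path N1-C9 lags behind C3-C5. C3-N7 reaches half of its change at 61% of the stretch of the path in which the bonds change, and N1-C9 reaches half of its change at 66% of that stretch. The path runs in two stages through a single transition state, with no minimum between them.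

Then the eye goes to C3-N7 and N1-C9 once more, and to the new pair at C3 and C9: at 100% of the stretch of the path in which the bonds change, the electronic energy at B3LYP-D3(BJ)/def2-SVP in the gas phase is 66.1 kcal/mol below the complex of the two partners, with C3-C5 at 1.42 Å (bond order 1.31), C9-C2 at 1.41 Å (1.33), C3-N7 at 2.33 Å (0.07), N1-C9 at 2.29 Å (0.09). The path goes on beyond the point at 100% of that stretch: the energy there is still 33.6 kcal/mol above the minimum at the product end of the path. The step as drawn has a reaction energy of -99.7 kcal/mol at B3LYP-D3(BJ)/def2-SVP in the gas phase, in electronic energy, between the minima at the two ends of the path.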